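The bonds to be made and broken stand in the labels of `C[N+:5](C)([CH2:1][CH3:6])[CH-:8][c:7]1ccc(Cl)cc1>>[CH2:6]=[CH2:1].C[N:5](C)[CH2:8][c:7]1ccc(Cl)cc1`: H6-C8 forms, while H6-C6 and C1-N5 break. As drawn, from left to right, this step is an alpha',beta elimination of a free ammonium ylide over five centres, the ylide carbon taking the beta hydrogen, giving an alkene and a tertiary amine. The reactant, `[CH3:6][CH2:1][N+:5](C)(C)[CH-:8][c:7]1ccc(Cl)cc1`, carries a formal positive charge on N5 and a formal negative charge on C8. N5 is bonded to two methyl groups, to C8 and to C1 of an ethyl group. C6 is the methyl end of that ethyl group and holds three hydrogens, H6 among them, while C1 holds two. C8 bears one hydrogen and, through C7, a para-chlorophenyl group. In the drawing, H6, C6, C1, N5 and C8 make up an open chain whose ends, H6 and C8, are unbonded. The product side has two neutral molecules. The first, `[CH2:6]=[CH2:1]`, is ethene, built from C6 and C1: C6-C1 rises to a double bond, and each of these carbons holds two hydrogens. The second, `C[N:5](C)[CH2:8][c:7]1ccc(Cl)cc1`, is the tertiary amine, where N5 bears no formal charge. H6 passes from C6 to C8, which in the amine is a methylene group with two hydrogens, bonded to N5 and C7. Reaction energies are differences between the separate, relaxed molecules of the two sides; the energies are electronic, in the gas phase; the geometries come from B3LYP-D3(BJ)/def2-SVP and stay the same at both levels. The reaction energy of this step is -26.5 kcal/mol at B3LYP-D3(BJ)/def2-SVP, -29.1 kcal/mol at B3LYP-D3(BJ)/def2-TZVP, a shift of -2.6 kcal/mol. In this class, with 35 steps counted, the same change of level shifts the reaction energy by -2.2 kcal/mol in the median, by -3.3 kcal/mol to -1.0 kcal/mol in eight of ten; this step is among those counted and lies inside that span. With a further step of this class in hand, take 2.2 kcal/mol off the value at B3LYP-D3(BJ)/def2-SVP, and the result estimates that step's reaction energy at B3LYP-D3(BJ)/def2-TZVP, with a margin of 1.2 kcal/mol (how far that span reaches from its median); that margin is on the change of level alone; 1.2 kcal/mol of margin on a median of 2.2 kcal/mol is more than half: what carries to a further step is the direction of the shift more than its size. Worked on this step, -26.5 kcal/mol less 2.2 kcal/mol makes -28.7 kcal/mol; the value computed at B3LYP-D3(BJ)/def2-TZVP is -29.1 kcal/mol, 0.4 kcal/mol away, inside the margin; taken over unchanged, the value at B3LYP-D3(BJ)/def2-SVP would lie 2.6 kcal/mol from the one at B3LYP-D3(BJ)/def2-TZVP.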